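`[H]/N=C/[CH:9]([CH:2]=O)/[CH:1]=[CH:8]\C`

I start with the ring. At the saddle point the reacting atoms form a ring of four atoms: C9, C1, C8 and C2. I write the whole step down to see it: `[H]/N=C/[CH:9]([CH:2]=O)/[CH:1]=[CH:8]\C>>[H]/N=C/[CH:9]=[CH:1]/[CH:8](C)[CH:2]=O`.

What is bonded to what in `[H]/N=C/[CH:9]([CH:2]=O)/[CH:1]=[CH:8]\C`? C9 carries the formyl carbon C2, the imine carbon and the alkene carbon C1. C1 is double-bonded to C8. C8 carries a methyl group. Good.

Now the product, `[H]/N=C/[CH:9]=[CH:1]/[CH:8](C)[CH:2]=O`. The formyl carbon C2 sits on C8. The double bond lies between C9 and C1, next to the imine. I commit to the bookkeeping. C2-C9 breaks. C8-C2 forms. C1-C9 rises to a double bond. C8-C1 drops to a single bond. The formyl group moves from one end of the three-carbon unit C9, C1, C8 to the other end, and the double bond shifts the opposite way. One bond forms, one bond breaks. Nothing else changes as drawn.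

The geometries come next. The saddle point and the minima on both sides were optimised at B3LYP-D3(BJ)/def2-SVP in the gas phase. Every other level is a single point on those structures.

My questions are these. How high is the barrier for this formyl shift at the geometry's own level? What does each of the other levels give for the same saddle point and minima? What does the dispersion term do? How does the reaction energy come out?

I need a convention before any energy: unless something else is named, an energy here is an electronic energy at B3LYP-D3(BJ)/def2-SVP in the gas phase, and a barrier is counted from the minimum at the reactant end of the path.

Barriers, then, one level after another. For the formyl shift, the barrier in electronic energy above the minimum at the reactant end of the path in the gas phase, always with the saddle point and the minima on both sides as optimised at B3LYP-D3(BJ)/def2-SVP, comes to 49.4 kcal/mol at B3LYP-D3(BJ)/def2-SVP, 50.0 kcal/mol at B3LYP/def2-SVP, 52.2 kcal/mol at M06-2X/def2-TZVP and 55.0 kcal/mol at ωB97M-V/def2-TZVP.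

Now the two ends of the path. At the geometry's own level the calculation finds a reaction energy in electronic energy between the minima at the two ends of the path at B3LYP-D3(BJ)/def2-SVP in the gas phase that comes to -3.3 kcal/mol. With the dispersion term left out I get a reaction energy in electronic energy between the minima at the two ends of the path at B3LYP/def2-SVP//B3LYP-D3(BJ)/def2-SVP in the gas phase that comes to -3.9 kcal/mol. The next level yields a reaction energy in electronic energy between the minima at the two ends of the path at M06-2X/def2-TZVP//B3LYP-D3(BJ)/def2-SVP in the gas phase that comes to -2.6 kcal/mol. The remaining level has a reaction energy in electronic energy between the minima at the two ends of the path at ωB97M-V/def2-TZVP//B3LYP-D3(BJ)/def2-SVP in the gas phase that comes to -2.4 kcal/mol.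

Now the shifts against the geometry's own level, in the same order. As for dispersion, at B3LYP-D3(BJ)/def2-SVP, in electronic energy, the D3(BJ) dispersion term moves the barrier, counted from the minimum at the reactant end of the path, by 0.6 kcal/mol, which counts as about the same. In electronic energy in the gas phase, the change from B3LYP-D3(BJ)/def2-SVP to M06-2X/def2-TZVP//B3LYP-D3(BJ)/def2-SVP raises the barrier, counted from the minimum at the reactant end of the path, by 2.8 kcal/mol. In electronic energy in the gas phase, the change from B3LYP-D3(BJ)/def2-SVP to ωB97M-V/def2-TZVP//B3LYP-D3(BJ)/def2-SVP raises the barrier, counted from the minimum at the reactant end of the path, by 5.6 kcal/mol.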